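I start with the drawing: `C[C:9](C)=[CH:1][CH2:7][O:3][S@@:2](=O)c1ccc([N+](=O)[O-])cc1>>C[C:9](C)([CH:1]=[CH2:7])[S@:2](=O)(c1ccc([N+](=O)[O-])cc1)=[O:3]`. C9 carries two methyl groups and a double bond to C1. C1 is joined to the methylene carbon C7, and C7 holds O3. O3 is bonded to S2, and S2 carries a second oxygen and a para-nitrophenyl ring. On the right of the arrow, S2 is bonded to C9 and the chain ends in a vinyl group.

I read off the changes. C9-S2 forms. C7-O3 breaks. C1-C7 rises to a double bond, C9-C1 drops to a single bond, and O3-S2 rises to a double bond. As drawn, from left to right, this step is a [2,3] rearrangement of an allyl sulfinate to an allyl sulfone.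

Now the saddle point. There C9, C1, C7, O3 and S2 form a ring of five atoms. The saddle point and the minima on both sides were optimised at B3LYP-D3(BJ)/def2-SVP, in the gas phase. Every other level here is a single point on those structures. How high is the barrier at each level? How far apart do the two sides lie? By how much does each level differ from the geometry's own?

What follows is electronic energy at B3LYP-D3(BJ)/def2-SVP in the gas phase wherever nothing else is named, with each barrier counted from the reactant at its lowest located minimum. I begin where the structures were found, and I write down a barrier of 29.8 kcal/mol in electronic energy above the reactant at its lowest located minimum at B3LYP-D3(BJ)/def2-SVP in the gas phase. The single points come next. The calculation gives a barrier of 32.3 kcal/mol in electronic energy above the reactant at its lowest located minimum at B3LYP/6-31G(d)//B3LYP-D3(BJ)/def2-SVP in the gas phase. I change the level and reach a barrier of 37.4 kcal/mol in electronic energy above the reactant at its lowest located minimum at M06-2X/6-31G(d)//B3LYP-D3(BJ)/def2-SVP in the gas phase. Then comes a barrier of 32.6 kcal/mol in electronic energy above the reactant at its lowest located minimum at M06-2X/def2-TZVP//B3LYP-D3(BJ)/def2-SVP in the gas phase. My last barrier is a barrier of 31.1 kcal/mol in electronic energy above the reactant at its lowest located minimum at ωB97M-V/def2-TZVP//B3LYP-D3(BJ)/def2-SVP in the gas phase.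

Now I turn to the two sides of the reaction. I start again at the geometry's own level, with a 0.9 kcal/mol reaction energy in electronic energy between the separate, relaxed molecules of the two sides at B3LYP-D3(BJ)/def2-SVP in the gas phase. The single points start with a 4.3 kcal/mol reaction energy in electronic energy between the separate, relaxed molecules of the two sides at B3LYP/6-31G(d)//B3LYP-D3(BJ)/def2-SVP in the gas phase. I note a -1.8 kcal/mol reaction energy in electronic energy between the separate, relaxed molecules of the two sides at M06-2X/6-31G(d)//B3LYP-D3(BJ)/def2-SVP in the gas phase. Then I have a -10.1 kcal/mol reaction energy in electronic energy between the separate, relaxed molecules of the two sides at M06-2X/def2-TZVP//B3LYP-D3(BJ)/def2-SVP in the gas phase. The list closes with a -12.0 kcal/mol reaction energy in electronic energy between the separate, relaxed molecules of the two sides at ωB97M-V/def2-TZVP//B3LYP-D3(BJ)/def2-SVP in the gas phase.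

I go back to the barriers and take the shifts in the same order. Set against B3LYP-D3(BJ)/def2-SVP, B3LYP/6-31G(d)//B3LYP-D3(BJ)/def2-SVP raises the barrier, counted from the reactant at its lowest located minimum, by 2.5 kcal/mol, both in electronic energy in the gas phase. On to the next level: set against B3LYP-D3(BJ)/def2-SVP, M06-2X/6-31G(d)//B3LYP-D3(BJ)/def2-SVP raises the barrier, counted from the reactant at its lowest located minimum, by 7.6 kcal/mol, both in electronic energy in the gas phase. The one after it is this: set against B3LYP-D3(BJ)/def2-SVP, M06-2X/def2-TZVP//B3LYP-D3(BJ)/def2-SVP raises the barrier, counted from the reactant at its lowest located minimum, by 2.8 kcal/mol, both in electronic energy in the gas phase. I finish with the remaining level: set against B3LYP-D3(BJ)/def2-SVP, ωB97M-V/def2-TZVP//B3LYP-D3(BJ)/def2-SVP raises the barrier, counted from the reactant at its lowest located minimum, by 1.3 kcal/mol, both in electronic energy in the gas phase.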